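`FC(F)(F)[C:5]([CH:9]=[CH2:1])=[O:4].CCO[CH:2]=[CH2:7]>>CCO[C@H:2]1[O:4][C:5](C(F)(F)F)=[CH:9][CH2:1][CH2:7]1`

`[CH2:1]=[CH:9][CH:5]=[O:4].CCO[CH:2]=[CH2:7]>>CCO[C@H:2]1[O:4][CH:5]=[CH:9][CH2:1][CH2:7]1`

The pair shown is made of two reactions of a single class: from left to right as drawn, a hetero-Diels-Alder reaction of a heterodiene with an alkene each time.

The trifluoroacetyl member has a trifluoromethyl group on C5 at the place where the formyl member has a hydrogen atom; seen from C9, the substituent is a trifluoroacetyl group in the one and a formyl group in the other. On the left-hand side of each reaction stand two molecules. One is the heterodiene, a chain of O4, C5, C9 and C1 whose double bonds are C5-O4 and C1-C9. The other is the alkene, whose double bond is C7-C2 and which has an ethoxy group on C2. On the right-hand side stands one molecule, a six-membered ring of O4, C2, C7, C1, C9 and C5. In both reactions, C1-C7 forms and O4-C2 forms. C5-O4 drops to a single bond, C1-C9 drops to a single bond, C7-C2 drops to a single bond, and C9-C5 rises to a double bond. The changed group stands on C5 on both sides, and C5 is thus an atom whose bonds change. C5 belongs to neither new bond; its neighbour O4 belongs to O4-C2.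

Either member's reaction energy is a difference between the separate, relaxed molecules of the two sides: right-hand side less left-hand side; the four numbers rest on the structures optimised in the gas phase; the four reaction energies are electronic energies, computed at B3LYP-D3(BJ)/def2-SVP; lower means more negative or less positive, and a lower member is named only where the two differ by more than 1.0 kcal/mol.

Taken in the gas phase, the reaction energy is -40.2 kcal/mol in the trifluoroacetyl member's case and -34.3 kcal/mol in the formyl member's: the trifluoroacetyl member is lower in reaction energy by 5.9 kcal/mol.

The trifluoroacetyl member has a reaction energy of -37.8 kcal/mol in a conductor-like polarizable continuum model of acetonitrile, the formyl member one of -31.1 kcal/mol; the trifluoroacetyl member's reaction energy is the lower of the two, by 6.7 kcal/mol.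

The difference, the formyl member's reaction energy less the trifluoroacetyl member's, is itself a reaction energy: that of a formal exchange, the formyl member's reaction run forwards and the trifluoroacetyl member's run backwards.

The step from the gas phase to the conductor-like model of acetonitrile changes the reaction energy of the trifluoroacetyl member by +2.4 kcal/mol and that of the formyl member by +3.2 kcal/mol; the difference between the two changes by 0.8 kcal/mol, from +5.9 kcal/mol to +6.7 kcal/mol.

For this class the count runs over 112 pairs, which draw on 141 reactions: 0.6 kcal/mol is the median size of a difference's change, 2.4 kcal/mol that of a reaction energy's shift; in eight pairs out of ten the change is 1.3 kcal/mol or less; for the 76 pairs that can be ranked in the gas phase, the ranking in the conductor-like model of acetonitrile is the same in 73, reversed in none and too close to call in 3; this pair is part of that count.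

Given a further pair from this class, take the difference as it stands in the gas phase and use that value in the conductor-like model of acetonitrile: eight pairs out of ten stay within 1.3 kcal/mol; of the 76 ranked pairs the ranking survives in 73; the 0.6 kcal/mol of a difference compares with 2.4 kcal/mol for a reaction energy on its own: at least double; whether the continuum model is right in itself, these counts do not say.

In this pair the difference changes by 0.8 kcal/mol, within the rule's 1.3 kcal/mol; and the trifluoroacetyl member keeps the lower reaction energy from the gas phase to the conductor-like model of acetonitrile.

How often such an estimate holds was counted on some computed cases of the class; for further cases it may hold less often.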